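The question is how high the barrier of the step below is, and what the number quoted as its barrier stands for.

In `C/[N+:8]([O-:9])=[CH:2]/C1CC1.C1COC([C:4]#[N:3])O1>>C[N:8]1[O:9][C:4](C2OCCO2)=[N:3][C@@H:2]1C1CC1`, N8 carries a methyl group and a formal positive charge, and the O9 bonded to it carries a formal negative charge. C2, double-bonded to N8, bears a hydrogen and a three-membered carbon ring. In the second molecule, C4 and N3 make up the cyano group, and C4 is bonded to the carbon between the two oxygens of a five-membered ring. Two bonds form, C2-N3 and O9-C4, and N8, O9, C4, N3 and C2 close a ring of five atoms. C2-N8 drops to a single bond, and C4-N3 drops from a triple to a double bond. As drawn, from left to right, this step is a 1,3-dipolar cycloaddition of a nitrone to a cyano group.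

Three things are open. How high does the saddle point stand? How far does that height move from one kind of energy to the next? From which starting point is it counted?

To begin, unless something else is named, barriers are counted from the separated molecules and given in electronic energy, in the gas phase, at ωB97M-V/def2-TZVP//B3LYP-D3(BJ)/def2-SVP. On this footing the calculation gives an 8.9 kcal/mol barrier at ωB97M-V/def2-TZVP//B3LYP-D3(BJ)/def2-SVP in the gas phase, in electronic energy, above the separated molecules. Zero-point energy comes next, with a 10.4 kcal/mol barrier at ωB97M-V/def2-TZVP//B3LYP-D3(BJ)/def2-SVP in the gas phase, in electronic energy with zero-point energy, above the separated molecules. Enthalpy brings a 9.8 kcal/mol barrier at ωB97M-V/def2-TZVP//B3LYP-D3(BJ)/def2-SVP in the gas phase, in enthalpy, above the separated molecules. The step in free energy has a 23.7 kcal/mol barrier at ωB97M-V/def2-TZVP//B3LYP-D3(BJ)/def2-SVP in the gas phase, in free energy (harmonic, 1 atm), above the separated molecules. The treatment of the low modes enters with a 24.3 kcal/mol barrier at ωB97M-V/def2-TZVP//B3LYP-D3(BJ)/def2-SVP in the gas phase, in free energy (low modes after Grimme, 1 atm), above the separated molecules.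

One choice remains within free energy. The standard state of a free energy for dissolved molecules is the fixed reference concentration at which each species is counted. With that reference, the harmonic treatment has a 21.8 kcal/mol barrier at ωB97M-V/def2-TZVP//B3LYP-D3(BJ)/def2-SVP in the gas phase, in free energy (harmonic, 1 M), above the separated molecules. The treatment of the low modes then stands at a 22.4 kcal/mol barrier at ωB97M-V/def2-TZVP//B3LYP-D3(BJ)/def2-SVP in the gas phase, in free energy (low modes after Grimme, 1 M), above the separated molecules.

So far every number has been counted from the separated molecules. The two partners also form a complex, and that complex is a starting point of its own. Counted from it, the saddle point lies at a 17.6 kcal/mol barrier at ωB97M-V/def2-TZVP//B3LYP-D3(BJ)/def2-SVP in the gas phase, in electronic energy, above the complex of the two partners. The same zero in free energy carries a 19.7 kcal/mol barrier at ωB97M-V/def2-TZVP//B3LYP-D3(BJ)/def2-SVP in the gas phase, in free energy (low modes after Grimme, 1 atm), above the complex of the two partners.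

How far apart do the two zeros lie? Counted from the complex of the two partners the barrier in electronic energy at B3LYP-D3(BJ)/def2-SVP in the gas phase is 12.0 kcal/mol higher than counted from the separated molecules. Keep basis-set superposition in mind: with a double-zeta basis, partners that sit close use each other's basis functions, so the complex and the saddle point both come out a few kcal/mol too low relative to the separated molecules.

What remains is where the step leads, the finished ring of N8, O9, C4, N3 and C2. The step has a -20.6 kcal/mol reaction energy at ωB97M-V/def2-TZVP//B3LYP-D3(BJ)/def2-SVP in the gas phase, in electronic energy, between the minima at the two ends of the path. It has a -16.4 kcal/mol reaction energy at B3LYP-D3(BJ)/def2-SVP in the gas phase, in electronic energy, between the minima at the two ends of the path.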